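The forecaster could see the drawn structures and the bonds that change; it could see no number of the calculation. The reaction as drawn is `c1(CNC(=O)c2cc3cc(ccc3n[c:3]2[Cl:4])OC)cn(nn1)Cc1ccccc1.C[S-:5]>>C(c1cn(nn1)Cc1ccccc1)NC(=O)c1[c:3](nc2ccc(OC)cc2c1)[S:5]C.[Cl-:4]`. What happens here is an attack of an anion on an aromatic carbon that carries a halogen.

What do the structures show? In the substrate C3 is a ring carbon that bears Cl4, with the ring nitrogen on one side and the carbon carrying the amide group on the other. The amide nitrogen carries a methylene group joined to a triazole ring, and that ring bears a benzyl group. A methoxy group stands on the other of the two fused rings. As drawn, S5 of the methanethiolate bears the negative charge. C3-S5 forms and C3-Cl4 breaks. In the product S5 joins C3 and keeps its methyl group, and Cl4 stands alone as chloride.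

How should the step look, seen from the structures alone? The forecaster reasoned that C3 would be open to attack on two counts. It reasoned that the ring nitrogen could take up negative charge as sulfur adds. The forecaster expected further withdrawal of charge by the neighbouring amide carbonyl group. The forecaster pictured a single transition state with sulfur partly bonded to C3 and the carbon-chlorine bond visibly stretched. The forecaster judged that this bond would stay far from broken.

How high should the barrier be? The forecaster assumed that the amide hydrogen would bind the thiolate strongly in the reactants. It reasoned that part of this gain would have to be given up once sulfur moved onto C3. The forecaster expected a cost for disturbing the ring, and it expected charge spreading into the ring and carbonyl group to offset part of that cost.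

What does the calculation give for the height? Structures and energies come from OrbMol v2, a neural network potential. Counting starts at the two partners' complex, in gas-phase free energy (298 K and 1 atm, low modes treated after Grimme), unless noted. The step has a barrier of 20.8 kcal/mol. The blind guess of 14.0 kcal/mol for the barrier lay 6.8 kcal/mol too low. The barrier comes from one initial conformer.

What of the two sides of the step? Next comes a reaction energy that comes to -24.1 kcal/mol between the path's two minima, where the products remain together as one complex.

What do the changing bonds look like at the saddle point? Wiberg bond orders and charges were taken from GFN2-xTB. The sulfur bond shows a bond order of 0.52 for C3-S5 at the transition state. Its length appears as C3-S5 measuring 1.78 Å at the product end and C3-S5 measuring 2.20 Å in the transition structure. The forecast of 2.25 Å for C3-S5 turned out 0.05 Å too long.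

And the bond to chlorine? It carries a bond order of 0.83 for C3-Cl4. Its length appears as C3-Cl4 measuring 1.75 Å at the path's reactant end and C3-Cl4 measuring 1.86 Å in the transition state. The forecast of 2.00 Å for C3-Cl4 turned out 0.14 Å too long. The potential approximates ωB97M-V in def2-TZVPD. To match DFT on similar steps, the energy of the saddle point was lowered by three tenths of a kcal/mol.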